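`CO[C:7](/[CH:4]=[CH:8]\[CH:9]=[CH2:2])=[CH2:6]`

A methoxy group sits on C7 in the open-chain reactant of `CO[C:7](/[CH:4]=[CH:8]\[CH:9]=[CH2:2])=[CH2:6]>>CO[C:7]1=[CH:4][CH:8]=[CH:9][CH2:2][CH2:6]1`, and C7 stands directly next to C6, one of the two chain ends. The step drawn here, read from left to right, is a 6 pi electrocyclic ring closure. The reactant is a chain of six carbons, read in the order C6, C7, C4, C8, C9, C2, with three double bonds: C6-C7, C4-C8 and C9-C2. Each of the two ends, C6 and C2, is an unsubstituted methylene group. C2 has C9 as its neighbour, and C9 bears one hydrogen, as do C4 and C8. The methoxy group is the one substituent on the chain, with its oxygen bonded to C7. Across the C4-C8 double bond, C7 and C9 are drawn cis. Four carbons, C7, C4, C8 and C9, link the two methylene ends in the reactant. C2-C6 forms, the one new sigma bond of the step. C9-C8 rises to a double bond, and C4-C7 rises to a double bond. C2-C9 drops to a single bond, C8-C4 drops to a single bond, and C7-C6 drops to a single bond. The methoxy group stays attached to C7 as drawn. The product is a six-membered carbocycle, a cyclohexadiene, whose ring contains the new bond between the methylene carbons C2 and C6, and whose C7 now bears the methoxy group on a ring double bond to C4. Electronic energies in the gas phase, barriers from the reactant at its lowest located minimum; both levels on geometries from B3LYP-D3(BJ)/def2-SVP. +0.4 kcal/mol: by so much this step's barrier moves from B3LYP-D3(BJ)/def2-SVP, 29.8 kcal/mol, to B3LYP-D3(BJ)/def2-TZVP, 30.2 kcal/mol. Over 171 steps of the class, computed alike, that change has a median of +0.6 kcal/mol; its middle eight tenths run from +0.1 kcal/mol to +1.0 kcal/mol: this step lies inside that span. Add the class's median to a barrier at B3LYP-D3(BJ)/def2-SVP: in eight of ten or more of these steps the sum lay within 0.5 kcal/mol of the barrier at B3LYP-D3(BJ)/def2-TZVP; on a next step of the class allow for as much. This step's own sum, 30.4 kcal/mol, misses its barrier at B3LYP-D3(BJ)/def2-TZVP by 0.2 kcal/mol: within the allowance.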